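What the forecaster could see in this case was the drawn reaction, the bonds that change, the level and the medium; what it could not see was any number of the calculation. The reaction as drawn is `Clc1cc[n:7]cc1.CC[C@@H:3](C)[Cl:6]>>CC[C@H:3](C)[n+:7]1ccc(Cl)cc1.[Cl-:6]`. The step drawn here, read from left to right, is a Menshutkin-type alkylation of an azine at nitrogen by an alkyl halide. Partner A is `Clc1cc[n:7]cc1`, which bears N7, and partner B is `CC[C@@H:3](C)[Cl:6]`, which bears C3 and Cl6. The ring of partner A has six atoms, with a chlorine on the carbon opposite N7. C3 carries a methyl group, an ethyl group, a hydrogen and Cl6. N7-C3 forms and C3-Cl6 breaks. The right side shows a positive formal charge on N7, with Cl6 leaving as chloride.

The forecaster reasoned that two neutral molecules become an ion pair along this path. It expected the transition state to bear the cost of creating the cation and the anion. The forecaster thought that the ethyl and methyl groups on C3 would add to the barrier and lengthen both partial bonds. It reasoned that the ring chlorine would pull density from the nitrogen lone pair, which would make N7 a weaker nucleophile and add to the barrier. That same weakening should shift the transition state toward the product side. The forecaster judged chloride a moderate leaving group that would push the transition state the same way. The forecaster concluded that C3-Cl6 would be stretched beyond its normal length, while N7-C3 would remain long. It expected the leaving group to be on its way out and the charge to be largely developed at that point. The forecaster concluded that the transition state would be late.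

The calculation can now speak to these questions, beginning with the energy. What follows is electronic energy at ωB97X-D/def2-TZVP on geometries from B3LYP-D3(BJ)/ma-def2-SVP (with p functions on hydrogen) in a conductor-like polarizable continuum model of acetonitrile wherever nothing else is named, with each barrier counted from the separated molecules; the geometries were optimised in that medium too. The first figure for the climb is a barrier in electronic energy above the separated molecules at B3LYP-D3(BJ)/ma-def2-SVP (with p functions on hydrogen) in a conductor-like polarizable continuum model of acetonitrile that comes to 12.3 kcal/mol. The figure for the convention just named is a barrier in electronic energy above the separated molecules at ωB97X-D/def2-TZVP//B3LYP-D3(BJ)/ma-def2-SVP (with p functions on hydrogen) in a conductor-like polarizable continuum model of acetonitrile that comes to 20.4 kcal/mol. The blind forecast of 29.0 kcal/mol for the barrier in electronic energy above the separated molecules at ωB97X-D/def2-TZVP//B3LYP-D3(BJ)/ma-def2-SVP (with p functions on hydrogen) in a conductor-like polarizable continuum model of acetonitrile lies 8.6 kcal/mol over the calculated value. The step as a whole carries a reaction energy of -13.1 kcal/mol in electronic energy between the separate, relaxed molecules of the two sides at ωB97X-D/def2-TZVP//B3LYP-D3(BJ)/ma-def2-SVP (with p functions on hydrogen) in a conductor-like polarizable continuum model of acetonitrile.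

The energy of the transition state can also be divided between the shapes of the partners and their contact. The electronic distortion energy of partner B at B3LYP-D3(BJ)/ma-def2-SVP (with p functions on hydrogen) in a conductor-like polarizable continuum model of acetonitrile, 20.8 kcal/mol, is larger than that of partner A, 0.1 kcal/mol. Set against this stands an electronic interaction energy of -8.7 kcal/mol between the two distorted partners at the transition state at B3LYP-D3(BJ)/ma-def2-SVP (with p functions on hydrogen) in a conductor-like polarizable continuum model of acetonitrile.

The geometry comes next. Along the forming bond, the path shows an N7-C3 distance of 1.50 Å at the product end of the path and an N7-C3 distance of 2.36 Å at the transition state. The forecast of 2.05 Å for N7-C3 is 0.31 Å shorter than the calculated value. For the breaking bond, the corresponding pair is a C3-Cl6 distance of 1.86 Å at the reactant end of the path and a C3-Cl6 distance of 2.50 Å at the transition state. The forecast of 2.45 Å for C3-Cl6 is 0.05 Å shorter than the calculated value and counts as a hit. The three reacting atoms make an angle N7-C3-Cl6 of 154° at the transition state.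

The electronic description rests on one convention: bond orders are Wiberg bond orders in the IAO basis and charges are IAO charges, at B3LYP-D3(BJ)/ma-def2-SVP (with p functions on hydrogen). The path opens with a charge of -0.32 e on N7 at the reactant end of the path and arrives at a charge of -0.23 e on N7 at the transition state. The central carbon shows a charge of -0.03 e on C3 at the reactant end of the path and then a charge of 0.15 e on C3 at the transition state. The departing chlorine shows a charge of -0.22 e on Cl6 at the reactant end of the path and then a charge of -0.72 e on Cl6 at the transition state. Between the molecules, partner A has given up 0.17 e of charge at the transition state, and partner B has taken up 0.17 e of charge at the transition state.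

The remaining question is how far the two bonds have come. The optimised structure carries an N7-C3 bond order of 0.21 at the transition state and a C3-Cl6 bond order of 0.36. N7-C3 has made 23% of its change in bond order, and C3-Cl6 has made 61% of its change in bond order. The two forming and breaking bonds have made 42% of their change in bond order on average. On the position of the transition state along the path, the blind forecast that the transition state would be late does not hold: the transition state is central.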